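Note to self: the single change in this pair is where the nitrogen sits in the pyridyl ring. The 2-pyridyl member has it right next to the ring carbon that carries the side chain, and the 4-pyridyl member has it opposite that carbon. The 2-pyridyl reaction as drawn: `C/C(c1ccccn1)=[C:6]1\[CH2:1][C:4](=O)[O:7]1>>CC(c1ccccn1)=[C:6]=[CH2:1].O=[C:4]=[O:7]`. The 4-pyridyl one: `C/C(c1ccncc1)=[C:6]1\[CH2:1][C:4](=O)[O:7]1>>CC(c1ccncc1)=[C:6]=[CH2:1].O=[C:4]=[O:7]`.

Both start from a four-membered ring holding one oxygen and a carbonyl group, with an exocyclic double bond out to a carbon that bears a methyl group and the pyridyl ring.

Now the labels. C1-C4 breaks and O7-C6 breaks, so the ring opens into two molecules: carbon dioxide leaves with C4 and O7, and the allene keeps C1 and C6. C1-C6 rises to a double bond, and C4-O7 rises to a double bond. The pyridyl ring sits on none of these atoms. It hangs on the alkene carbon joined to C6, and the nitrogen lies inside that ring, so the change stands beyond the direct neighbours of the reacting atoms.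

Open questions: does moving the nitrogen reach the barrier at all? Which breaking bond has come further at each transition state? Where does the step end?

Barrier first. Energies are given in electronic energy at ωB97M-V/def2-TZVP//B3LYP-D3(BJ)/def2-SVP in the gas phase, unless something else is named, and a barrier is counted from the reactant at its lowest located minimum. In the calculation, from the 2-pyridyl member to the 4-pyridyl member the barrier in electronic energy above the reactant at its lowest located minimum at ωB97M-V/def2-TZVP//B3LYP-D3(BJ)/def2-SVP in the gas phase goes up by 1.7 kcal/mol, from 52.1 kcal/mol to 53.8 kcal/mol.

Next, each transition state, one bond at a time. By bond order is meant the Wiberg bond order in the IAO basis, at B3LYP-D3(BJ)/def2-SVP. The carbon with the pyridyl ring is joined to C6. The bond to ask about next is O7-C6, set against C1-C4 on the opposite side of the ring. O7-C6 is further along than C1-C4 at the transition state of the 2-pyridyl member. In the other optimised structure, at the transition state of the 4-pyridyl member, C1-C4 is less advanced than O7-C6.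

How far have the bonds come in each member, and how evenly do they change? The two members are about the same in the mean share of their change in bond order that the two breaking bonds have made, the share of its change in bond order that C1-C4 has made, the share of its change in bond order that O7-C6 has made and the synchronicity, all at the transition state.

Where on the path do the saddle points lie? The transition state is late in both members.

And the far end of the step? The reaction energy in electronic energy between the separate, relaxed molecules of the two sides at ωB97M-V/def2-TZVP//B3LYP-D3(BJ)/def2-SVP in the gas phase for the 2-pyridyl member, 0.8 kcal/mol, and that for the 4-pyridyl member, 0.1 kcal/mol, are about the same.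

One more line for the notes, the same pair of barriers from the method used for the geometries: the barrier in electronic energy above the reactant at its lowest located minimum at B3LYP-D3(BJ)/def2-SVP in the gas phase for the 4-pyridyl member, 49.7 kcal/mol, is higher than that for the 2-pyridyl member, 47.8 kcal/mol.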